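`Clc1cccc([S@@:5]([S:8][CH3:3])=[O:7])c1`

Sulfur S5 bears oxygen O7 and a meta-chlorophenyl ring and is bonded to a second sulfur, S8, which carries the methyl carbon C3 with its hydrogen H3: `Clc1cccc([S@@:5]([S:8][CH3:3])=[O:7])c1>>[CH2:3]=[S:8].Clc1cccc([S:5][OH:7])c1`. As drawn, from left to right, this step is a syn elimination of a thiosulfinate over five centres, giving a thiocarbonyl compound and a sulfenic acid. The left side is a single molecule, `[CH3:3][S:8][S@@:5](=[O:7])c1cccc(Cl)c1`, in which S5 is the sulfur that holds oxygen and S8 is the sulfur that holds the methyl group. The right side has two molecules. One is the thiocarbonyl compound `[CH2:3]=[S:8]`, built from C3 and S8, with two hydrogens on C3, a methylene end. The other is the sulfenic acid `[OH:7][S:5]c1cccc(Cl)c1`, in which O7 stands between S5 and H3. The new bond on the product side is H3-O7, which joins a hydrogen of the methyl group to the oxygen on S5. Gone from the product side are H3-C3, one of the three carbon-hydrogen bonds of that methyl group, and S8-S5, the one link between the two sulfur atoms. Loss of S8-S5 separates the fragment of C3 and S8 from the aryl fragment. C3-S8, drawn as a single bond in the reactant, rises to a double bond in the thiocarbonyl compound, and S5-O7, drawn as a double bond, drops to a single bond in the sulfenic acid. S5 is drawn with a defined configuration in the reactant; in the sulfenic acid it has two neighbours and no such centre remains. Both reaction energies are differences between the separate, relaxed molecules of the two sides, product side less reactant side; in this class one molecule becomes two; energies, geometries and harmonic frequencies alike come from B3LYP-D3(BJ)/def2-SVP, gas phase; free energies are for ideal gases at 298.15 K, each species at 1 atm. This step has an electronic reaction energy of 20.4 kcal/mol; in free energy it stands at 6.7 kcal/mol: a correction of -13.7 kcal/mol. One molecule ends as two, so vibration has turned into free motion: the entropy term alone comes to -11.6 kcal/mol; the remaining -2.1 kcal/mol of the correction comes from zero-point energy and thermal enthalpy. Over all 8,144 computed steps in which one molecule becomes two, whatever their class, none larger than 24 non-hydrogen atoms, the corrections centre on a median of -15.1 kcal/mol, with four in five between -17.1 kcal/mol and -13.3 kcal/mol; without a class to go by, the estimate is the electronic reaction energy less 15.1 kcal/mol, give or take 2.0 kcal/mol. That margin comes from the steps counted, most of which lose a small molecule, and does not hold for every class: many steps that split a molecule take off about 18 kcal/mol. Set apart as this class, 83 counted steps show a median correction of -14.2 kcal/mol, with -15.4 kcal/mol to -13.5 kcal/mol for four in five; this step lies inside that range. Knowing the class sharpens the estimate: take 14.2 kcal/mol off the electronic reaction energy of a further step to reach the one in free energy, margin 1.2 kcal/mol (how far that range reaches from its median); both margins are on the correction between the two kinds of energy, neither on the level's own error. For this step the coarser estimate is 5.3 kcal/mol, the computed value 6.7 kcal/mol: 1.4 kcal/mol away, inside the coarser rule's margin of 2.0 kcal/mol. By the class's median, 20.4 kcal/mol less 14.2 kcal/mol, the estimate for this step is 6.2 kcal/mol: a gap of 0.5 kcal/mol to the computed 6.7 kcal/mol, inside the class's margin of 1.2 kcal/mol; on this step the class's rule is the closer of the two.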